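Bonds to make and break, starting from the drawing: `C[C:7](=[O:3])[C:9](c1cccnc1)=[C:2]=[O:5].C[C:6]#[CH:8]>>C[c:7]1[o:3][c:6](C)[cH:8][c:2](=[O:5])[c:9]1-c1cccnc1`. As drawn, from left to right, this step is a [4+2] cycloaddition of an alpha-oxoketene with an alkyne to a 4H-pyran-4-one. O3-C6 and C2-C8 are the two new bonds, and no bond breaks outright; the other changes are changes of bond multiplicity between atoms that stay joined. On the left, `C[C:7](=[O:3])[C:9](=[C:2]=[O:5])c1cccnc1` is the oxoketene. Its C9 has a double bond to C2, and C2 has a double bond to O5, which makes C2 the central carbon of the ketene unit. C9 also carries two substituents: an acetyl group, whose carbonyl carbon C7 has a double bond to O3 and holds a methyl group, and a pyridine ring, attached through a ring carbon one atom removed from the ring nitrogen. The second reactant, `[CH:8]#[C:6]C`, is propyne. C6 and C8 share its triple bond; C6 bears a methyl group and C8 bears a hydrogen. On the right stands one molecule, the pyranone `C[c:6]1[cH:8][c:2](=[O:5])[c:9](-c2cccnc2)[c:7](C)[o:3]1`. Its six-membered ring runs O3, C6, C8, C2, C9, C7 and back to O3, with O3 as the one ring oxygen and C2 as the ring's carbonyl carbon. O3-C7 drops to a single bond. C9-C2 drops to a single bond. C7-C9 rises to a double bond. C6-C8 drops to a double bond. The energies are electronic, in the gas phase; the two levels differ in how the energy is computed, not in the structures: the geometries are those of B3LYP-D3(BJ)/def2-SVP; each reaction energy is taken between the separate, relaxed molecules of the two sides. This step's reaction energy is -65.7 kcal/mol at B3LYP-D3(BJ)/def2-SVP and -57.9 kcal/mol at B3LYP-D3(BJ)/def2-TZVP: the reaction energy shifts by +7.8 kcal/mol. Within the class, over 277 counted steps, shifts run from +7.0 kcal/mol to +8.8 kcal/mol in eight cases of ten, with a median of +7.7 kcal/mol; this step is among those counted and lies inside that span. Given a further step of the class, the reaction energy at B3LYP-D3(BJ)/def2-TZVP is estimated as the one at B3LYP-D3(BJ)/def2-SVP plus 7.7 kcal/mol; 1.1 kcal/mol is the margin, that span's farthest reach from its median; such a margin covers the move from one level to the other and says nothing of the error left at the second. Applied to this step, the rule turns -65.7 kcal/mol into -58.0 kcal/mol (plus 7.7 kcal/mol), where B3LYP-D3(BJ)/def2-TZVP gives -57.9 kcal/mol; the two values lie 0.1 kcal/mol apart, inside the margin.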